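Bonds to make and break in `C[C:7]#[N+:8][C-:5](C1CC1)[C:9](C)=[O:1]>>C[c:7]1[n:8][c:5](C2CC2)[c:9](C)[o:1]1`: C7-O1 has to be made, while C9-O1 and C7-N8 each have to give up one bond of their multiple bond. As drawn, from left to right, this step is a ring closure of a C-acyl nitrile ylide to an oxazole. The reactant `C[C:7]#[N+:8][C-:5]([C:9](C)=[O:1])C1CC1` is neutral overall and carries separated formal charges, plus on N8 and minus on C5. C7 bears a methyl group and its triple bond to N8, and N8 is joined to C5. C5 bears a cyclopropyl group and the acyl carbon C9, and C9 bears a second methyl group and its double bond to O1. The carbonyl oxygen O1 is the atom that bonds to C7, and C5-C9 rises to a double bond. The product `C[c:7]1[n:8][c:5](C2CC2)[c:9](C)[o:1]1` is an oxazole, with a new five-membered ring of O1, C7, N8, C5 and C9. C7 now bears O1 as well as N8, and the formal charges on N8 and C5 are gone. Geometries from B3LYP-D3(BJ)/def2-SVP; on them electronic energies in the gas phase, barriers from the reactant at its lowest located minimum. From M06-2X/def2-TZVP to ωB97M-V/def2-TZVP this step's barrier goes from 4.2 kcal/mol to 2.1 kcal/mol: by -2.1 kcal/mol. The moves of 53 steps computed alike in its class have the median -1.9 kcal/mol; between -3.2 kcal/mol and -1.3 kcal/mol fall eight of ten moves: this step lies inside that span. With the median of the class added, the barrier at M06-2X/def2-TZVP met the one at ωB97M-V/def2-TZVP within 1.3 kcal/mol in eight of ten or more of the counted steps; the same sum and allowance serve for a next step computed alike. With nothing added this step's barriers at M06-2X/def2-TZVP and at ωB97M-V/def2-TZVP lie 2.1 kcal/mol apart; once the median is added the distance is 0.2 kcal/mol (the sum: 2.3 kcal/mol): within the allowance. This step belongs to the 53 steps counted.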